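In `C/[N:6]=[N+:2](\C)[N-:1]C.C1[CH:3]=[CH:8]1>>C[N:6]1[N:2](C)[N:1](C)[C@H:8]2C[C@@H:3]12` two bonds have to be made, N6-C3 and N1-C8. Nothing has to be broken outright: N6-N2 and C3-C8 are the double bonds that give way, and each drops to a single bond.

Take the partners one at a time. `C/[N:6]=[N+:2](\C)[N-:1]C` is a chain of three nitrogens, each carrying one methyl group. N6 is the neutral end, tied to N2 by a double bond. N2, in the middle, bears the formal plus charge. N1, at the other end, bears the formal minus charge and is joined to N2 by a single bond. The other partner, `C1[CH:3]=[CH:8]1`, is cyclopropene: a three-membered ring with the double bond C3-C8, one hydrogen on each of those two carbons, and a methylene carbon closing the ring.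

Reading the two drawings side by side gives the plan of the reaction. N6 and N1, the two ends of the chain, are the atoms that take new bonds, N6 at C3 and N1 at C8. N2 takes no new bond and keeps its methyl group. The methylene carbon takes no new bond either and stays tied to C3 and C8.

The product is `C[N:6]1[C@@H:3]2C[C@@H:8]2[N:1](C)[N:2]1C`. Its five-membered ring runs N6, N2, N1, C8, C3 and back to N6, and the three-membered ring is still there, sharing C3-C8 with it. N6 ends with three single bonds, to its methyl group, N2 and C3. N1 ends with three single bonds too, to its methyl group, N2 and C8. Every nitrogen is neutral as drawn, and the formal charges of the chain are gone.

All of this is one step, from the two partners to the ring product, over one saddle point. At that saddle point the reacting atoms N6, N2, N1, C8 and C3 form a ring of five atoms, and its shape is endo.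

Each number in a solvent rests on single points at the gas-phase geometries, in electronic energy at B3LYP-D3(BJ)/def2-SVP, and is set against the gas phase; the barrier is counted from the complex of the two partners; up to 0.5 kcal/mol counts as about the same. The calculation gives this endo closure a barrier of 13.9 kcal/mol in the gas phase. The conductor-like model raises the barrier by 0.8 kcal/mol in acetonitrile and raises it by 0.4 kcal/mol in toluene: the second counts as about the same as in the gas phase. SMD raises the barrier by 0.5 kcal/mol in acetonitrile and raises it by 0.1 kcal/mol in toluene: both count as about the same as in the gas phase. Which of the two continuum models is used, the conductor-like one or SMD, moves the barrier by no more than 0.5 kcal/mol for either solvent. By charge is meant the IAO charge. The labelled atoms are the chain nitrogens N6, N2 and N1 and the ring carbons C3 and C8; at them N6-C3 and N1-C8 form, and N6-N2 and C3-C8 drop to single bonds. At the transition state the labelled atoms bear 0.20 e less charge, signs aside, than at the reactant end of the path. In every 100 steps computed alike whose labelled atoms bear over 0.10 e less charge, signs aside, at the transition state, acetonitrile in the conductor-like model lowers the barrier in 31, raises it in 34 and leaves it about the same in 35: this step belongs to the 34 with the higher barrier; in SMD acetonitrile leaves this step's barrier about the same.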